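The forecaster could see the drawn structures, the list of bonds that change and the kind of number wanted; no energy, no length and no bond order from the calculation lay before it. The starting material is `C[C:5](/[CH:2]=[CH:4]/O)=[N:1]/N`, an open chain with a methyl group on C5, an amino group on N1 and a hydroxyl group on C4. The product is `CC1=C[C@H](O)N1N`, a ring of four atoms. With labels the step reads `C[C:5](=[N:1]/N)/[CH:2]=[CH:4]/O>>C[C:5]1=[CH:2][C@H:4](O)[N:1]1N`. One bond forms, C4-N1. The double bond C4-C2 drops to a single bond, C5-C2 rises to a double bond, and C5-N1 drops to a single bond. C4 keeps its hydroxyl group and becomes a stereocentre in the ring.

From these drawings the forecaster reasoned that this is a ring closure of a conjugated four-atom chain with four electrons. It reasoned that the two ends would have to twist out of conjugation to meet. The forecaster thought that the small ring would be costly to build, and that the conjugation of the chain would be given up for one new single bond. The product was therefore expected to lie above the starting material, and the saddle point was expected to come late on the path. The forecaster assumed that the hydroxyl group on C4 and the amino group on N1 would ease the closure somewhat, and that the methyl group on C5 would only look on. It concluded that the barrier should nevertheless stay well away from an easy one. For the new bond the forecaster argued that a late saddle point in so small a ring should have its two ends already close.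

Now to the computed path. The path has a single stage. The reacting atoms N1, C5, C2 and C4 form a ring of four atoms at the saddle point. The optimised saddle point has C4-N1 at 2.13 Å at the transition state, and the ring as finished has C4-N1 at 1.54 Å at the product end of the path. On that distance, the blind forecast of 2.02 Å for C4-N1 at the transition state is 0.11 Å shorter than the calculated value and counts as a hit.

The next question is how far the bonds have come at that geometry. A word on definitions: charges are IAO charges and bond orders are Wiberg bond orders in the IAO basis, at B3LYP-D3(BJ)/def2-SVP. The calculation finds C4-N1 with a bond order of 0.47 at the transition state, and beside it C4-C2 with a bond order of 1.24. The other two bonds of the ring appear as C5-C2 with a bond order of 1.56 and C5-N1 with a bond order of 1.28. Counted as progress, C4-N1 stands at 49% of its change in bond order. As to where the saddle point sits on the path, the blind forecast that the transition state would be late does not hold: the saddle point is central.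

The charges on the two ends that meet can be followed as well. The carbon end carries 0.07 e on C4 at the reactant end of the path and 0.14 e on C4 at the transition state. The nitrogen end carries -0.20 e on N1 at the reactant end of the path and -0.28 e on N1 at the transition state.

What remains is the cost in energy. For everything that comes now, energies are given in electronic energy at ωB97M-V/def2-TZVP//B3LYP-D3(BJ)/def2-SVP in the gas phase, unless something else is named, and a barrier is counted from the minimum at the reactant end of the path. Between starting material and ring the calculation gives a reaction energy in electronic energy between the minima at the two ends of the path at ωB97M-V/def2-TZVP//B3LYP-D3(BJ)/def2-SVP in the gas phase that comes to 18.1 kcal/mol. Two other functionals were tried on the same geometries. One returns a 57.9 kcal/mol barrier in electronic energy above the minimum at the reactant end of the path at B3LYP-D3(BJ)/def2-SVP in the gas phase. Another returns a 57.8 kcal/mol barrier in electronic energy above the minimum at the reactant end of the path at M06-2X/def2-TZVP//B3LYP-D3(BJ)/def2-SVP in the gas phase. The reference method yields a 55.8 kcal/mol barrier in electronic energy above the minimum at the reactant end of the path at ωB97M-V/def2-TZVP//B3LYP-D3(BJ)/def2-SVP in the gas phase. The blind forecast of 36.0 kcal/mol for the barrier in electronic energy above the minimum at the reactant end of the path at ωB97M-V/def2-TZVP//B3LYP-D3(BJ)/def2-SVP in the gas phase lies 19.8 kcal/mol under the calculated value.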